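Which bonds have to be made and which broken, atom by labelled atom, in `CC(C)(C)O[C:7]1=[C:5](C)[CH2:8][S@@:6](=O)[O:2][CH2:4]1>>CC(C)(C)O[C:7]([C:5](C)=[CH2:8])=[CH2:4].O=[S:6]=[O:2]`?

The step drawn here, read from left to right, is a retro-hetero-Diels-Alder loss of sulfur dioxide from a sultine to a diene.

C8-S6 and C4-O2 are the two bonds that break. What is new on the product side are double bonds: C8-C5 rises to a double bond, and C7-C4 rises to a double bond, while C5-C7 drops to a single bond. O2-S6 also rises to a double bond.

The left side is a single molecule, the sultine, whose six-membered ring contains C7, C5, C8, S6, O2 and C4. C8 and C4 are ring methylene groups, each with two hydrogens. C7 carries a tert-butoxy group through its ether oxygen, and C5 carries a methyl group. Beside O2, S6 carries another oxygen, drawn with a double bond, and S6 is a stereocentre with one configuration given in the drawing.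

The right side has two molecules. One is the diene, a chain of four carbons running C4, C7, C5, C8, with a methylene end at C4 and another at C8. The other is sulfur dioxide, in which S6 is bound to O2 and to the other oxygen and is a stereocentre no longer. Every atom on both sides is drawn without a formal charge.

The geometries come from B3LYP-D3(BJ)/def2-SVP and stay the same at both levels; a reaction energy is the difference between the separate, relaxed molecules of the two sides; the energies are electronic, in the gas phase.

The reaction energy of this step is 17.5 kcal/mol at B3LYP-D3(BJ)/def2-SVP, 10.5 kcal/mol at ωB97M-V/def2-TZVP: the reaction energy shifts by -7.0 kcal/mol.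

Within the class, over 326 counted steps, the shift has a median of -5.8 kcal/mol, eight of ten from -6.9 kcal/mol to -4.1 kcal/mol; this step, one of those counted, lies under that span.

Given a further step of the class, its reaction energy at B3LYP-D3(BJ)/def2-SVP less 5.8 kcal/mol stands for the one at ωB97M-V/def2-TZVP, with a margin of 1.7 kcal/mol, as far as that span reaches from the median; that margin is on the change of level alone.

This step by the rule: 17.5 kcal/mol less 5.8 kcal/mol comes to 11.7 kcal/mol; at ωB97M-V/def2-TZVP the calculation gives 10.5 kcal/mol, 1.2 kcal/mol away, inside the margin; a step beyond the span's end nearer the median can still lie inside the margin, which is the span's longer side.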